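`FC(F)(F)O[C:5]1=[C:6](Cl)[CH2:7][N:3]=[N:2][CH2:9]1`

Let us begin with what sits on the ring as drawn, and take it slowly. C5 carries the trifluoromethoxy group through its oxygen, and its neighbour C6 carries a chlorine atom. Those two carbons share the ring's carbon-carbon double bond. C7 is a methylene group attached to C6, and C9 is a methylene group attached to C5. Each of these methylene carbons is tied to a nitrogen: C7 to N3, and C9 to N2. N2 and N3 share a double bond. The ring has six members, four carbons and two nitrogens.

Let us write the whole change on the board: `FC(F)(F)O[C:5]1=[C:6](Cl)[CH2:7][N:3]=[N:2][CH2:9]1>>FC(F)(F)O[C:5]([C:6](Cl)=[CH2:7])=[CH2:9].[N:3]#[N:2]`.

As drawn, from left to right, this step is a retro-Diels-Alder loss of dinitrogen from a 3,6-dihydropyridazine to a diene.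

Reading across the arrow, we see that C7-N3 breaks and C9-N2 breaks. C7-C6 rises to a double bond, and C5-C9 rises to a double bond. C6-C5 drops to a single bond. N2 and N3 leave as dinitrogen, with a triple bond between them. The chlorine stays on C6 and the trifluoromethoxy group stays on C5, so both substituents end up on the inner carbons of the diene, and C7 and C9 become its two methylene ends.

What would somebody say with only this drawing in hand? The forecaster reasoned that six electrons would shift around a cycle, so the ring should open in one stage through a single transition state, with no intermediate on the way. The forecaster argued that the driving force should be enormous, because dinitrogen and a conjugated diene would replace two weak carbon-nitrogen single bonds. Such a strongly exothermic step should reach an early transition state. The forecaster concluded that the barrier should be low for the same reason, and it guessed a single figure for it. The forecaster argued that the substituents would make the two breaking bonds inequivalent. It reasoned that the oxygen lone pair of the group on C5 would help C9-N2 to stretch, and it thought that the chlorine on C6 would give C7-N3 less help, but this pairing is probably mistaken, since the oxygen donates through the C5-C6 double bond towards C7-N3 instead. On the forecaster's premise, C9-N2 should lengthen ahead of C7-N3 within that single stage.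

Now we walk the path, keeping our eye on C7-N3 and C9-N2, the two bonds that break. Two conventions go in the corner of the board. Barriers are counted from the minimum at the reactant end of the path; unless something else is named they are given in electronic energy, in the gas phase, at B3LYP-D3(BJ)/def2-SVP. The charges are IAO charges and the bond orders are of Wiberg's kind, in the IAO basis.

We start with the lengths of the two carbon-nitrogen bonds and the energy that goes with them. 3% into the stretch of the path in which the bonds change, the electronic energy at B3LYP-D3(BJ)/def2-SVP in the gas phase stands at 3.2 kcal/mol above the minimum at the reactant end of the path; C7-N3 is 1.56 Å long (bond order 0.90), C9-N2 is 1.56 Å long (0.90).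

Next we ask where the top of the climb lies. The transition state comes at 30% of the stretch of the path in which the bonds change. How high is that top? The calculation gives a 10.2 kcal/mol barrier in electronic energy above the minimum at the reactant end of the path at B3LYP-D3(BJ)/def2-SVP in the gas phase, and beside it stands a 12.6 kcal/mol barrier in electronic energy above the minimum at the reactant end of the path at ωB97M-V/def2-TZVP//B3LYP-D3(BJ)/def2-SVP in the gas phase. The blind forecast of 22.0 kcal/mol for the barrier in electronic energy above the minimum at the reactant end of the path at B3LYP-D3(BJ)/def2-SVP in the gas phase lies 11.8 kcal/mol over the calculated value. Regarding its place on the path, the blind forecast that the transition state would be early holds: judged by how far the bond changes have come, the transition state is early.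

Now for the question that the two different substituents raise. Do the two carbon-nitrogen bonds give way together, or one after the other? We compare them at the saddle point itself. At the transition state, C9-N2 and C7-N3 are about equally far along. And over the whole stretch? C9-N2 is half changed at 36% of the stretch of the path in which the bonds change, and C7-N3 is half changed at 37% of that stretch. On the sequence, the blind forecast that C9-N2 would change before C7-N3 along the path does not hold: along the path C9-N2 and C7-N3 change together. For the profile as a whole, the forecast that the path would run in one stage holds: the path runs in one stage.

Beyond the saddle point we keep watching the same pair of bonds, with the energy beside them. 50% into the stretch of the path in which the bonds change, the electronic energy at B3LYP-D3(BJ)/def2-SVP in the gas phase stands at 3.8 kcal/mol above the minimum at the reactant end of the path; C7-N3 is 2.03 Å long (bond order 0.31), C9-N2 is 2.04 Å long (0.30). The point at 50% of that stretch is not the path's end: its energy stands 36.7 kcal/mol above the minimum at the product end of the path. The calculation gives a reaction energy in electronic energy between the minima at the two ends of the path at B3LYP-D3(BJ)/def2-SVP in the gas phase that comes to -32.9 kcal/mol. With the geometries unchanged, a better level, ωB97M-V/def2-TZVP, gives this step a reaction energy of -38.1 kcal/mol.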